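Reading the drawing for what sits on the reacting atoms, I start from `C[N-:9][N+:5]#[C:4]C(F)(F)F.C[C:7](c1cccs1)=[O:8]>>C[N:9]1[N:5]=[C:4](C(F)(F)F)[O:8][C@@:7]1(C)c1cccs1`. The step drawn here, read from left to right, is a 1,3-dipolar cycloaddition of a nitrile imine to a carbonyl group.

The left-hand molecule has a reacting chain of three atoms: N9, N5 and C4. N9 carries a methyl group and the formal negative charge. N5, in the middle, carries the formal positive charge and has no group of its own, just its two neighbours in the chain. C4, at the other end, is triple-bonded to N5 and carries a trifluoromethyl group, with its three fluorines on the carbon next to C4. The other molecule is a methyl ketone. C7 is the carbonyl carbon and O8 its oxygen, and C7 also carries a methyl group and a thiophene ring, joined through the ring carbon next to sulfur.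

Two bonds form. C4-O8 joins the ketone oxygen to the chain end with the trifluoromethyl group, and N9-C7 joins the methyl-bearing nitrogen to the carbonyl carbon. C4-N5 is drawn triple on the left and double on the right, and O8-C7 drops to a single bond. What is new in the product is a five-membered ring of N9, N5, C4, O8 and C7, with no formal charges left on N9 or N5. C7 now bears four different groups and is drawn with a defined configuration.

Both barriers count from the separated molecules, at B3LYP-D3(BJ)/def2-SVP, with geometries and harmonic frequencies of that level, as ideal gases at 298.15 K and 1 atm each; in this class two molecules meet at the saddle point. To reach a free energy of activation the electronic barrier is corrected for zero-point energy, for thermal enthalpy and, through minus the temperature times its change, for entropy. This step's barrier: 4.5 kcal/mol in electronic energy, 18.7 kcal/mol in free energy; the correction is +14.2 kcal/mol. Taken alone the entropy term amounts to +14.0 kcal/mol; joining two freely moving molecules into one unit at the saddle point trades translation and rotation for vibration. 60 steps counted for the class: a median correction of +13.8 kcal/mol, four in five between +12.8 kcal/mol and +15.1 kcal/mol; this step's correction lies inside that range. For a further step of the class: its electronic barrier plus 13.8 kcal/mol, margin 1.3 kcal/mol: enough in at least four of five counted steps. Checked on this step itself: 18.3 kcal/mol from the rule, 18.7 kcal/mol from the calculation, a distance of 0.4 kcal/mol, inside the margin.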